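In `C[O:5][C:6]Cl` the reacting carbon C6 is bonded to two atoms only, a chlorine and the methoxy oxygen O5. In `CC[SiH3:7]` the silicon Si7 carries an ethyl group and three hydrogens, among them H7. The reaction as drawn is `C[O:5][C:6]Cl.CC[SiH3:7]>>CC[SiH2:7][C@H:6](Cl)[O:5]C`. The step drawn here, read from left to right, is an insertion of a singlet carbene into the Si-H bond of a hydrosilane. Reading the two sides, C6-Si7 forms, C6-H7 forms and Si7-H7 breaks. In the product C6 bears four different groups: the former H7, the chlorine, O5 and the silyl group, whose silicon keeps the ethyl group and two hydrogens.

How high is the saddle point on the way to this product? And how far does that height move with the kind of energy and with the level of theory? The level is ωB97M-V/def2-TZVP//B3LYP-D3(BJ)/def2-SVP in the gas phase, the energies are given in electronic energy and a barrier is counted from the separated molecules, unless something else is named. The calculation places the step at an 8.7 kcal/mol barrier above the separated molecules, in electronic energy at ωB97M-V/def2-TZVP//B3LYP-D3(BJ)/def2-SVP in the gas phase.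

Zero-point energy is the vibrational energy that a molecule retains even in its lowest vibrational state. Including that term, the step has a 9.5 kcal/mol barrier above the separated molecules, in electronic energy with zero-point energy at ωB97M-V/def2-TZVP//B3LYP-D3(BJ)/def2-SVP in the gas phase. Enthalpy is the next kind, and here the step shows a 9.0 kcal/mol barrier above the separated molecules, in enthalpy at ωB97M-V/def2-TZVP//B3LYP-D3(BJ)/def2-SVP in the gas phase. Passing on to free energy, the computed value is a 21.2 kcal/mol barrier above the separated molecules, in free energy (harmonic, 1 atm) at ωB97M-V/def2-TZVP//B3LYP-D3(BJ)/def2-SVP in the gas phase. A second treatment of the low modes brings a 21.9 kcal/mol barrier above the separated molecules, in free energy (low modes after Grimme, 1 atm) at ωB97M-V/def2-TZVP//B3LYP-D3(BJ)/def2-SVP in the gas phase. The standard state is the next choice, and changing it leads to a 19.3 kcal/mol barrier above the separated molecules, in free energy (harmonic, 1 M) at ωB97M-V/def2-TZVP//B3LYP-D3(BJ)/def2-SVP in the gas phase. The same change on the second treatment leads to a 20.0 kcal/mol barrier above the separated molecules, in free energy (low modes after Grimme, 1 M) at ωB97M-V/def2-TZVP//B3LYP-D3(BJ)/def2-SVP in the gas phase.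

The level of theory is the other variable to go through. One set of structures, the saddle point and the minima on both sides as optimised at B3LYP-D3(BJ)/def2-SVP, gives a barrier in electronic energy above the separated molecules in the gas phase of 6.7 kcal/mol at B3LYP-D3(BJ)/def2-SVP, 13.1 kcal/mol at B3LYP/6-31G(d), 8.2 kcal/mol at M06-2X/def2-TZVP, 2.7 kcal/mol at PBE0-D3(BJ)/def2-SVP and 8.7 kcal/mol at ωB97M-V/def2-TZVP. Taking the level of the geometries as the reference, in electronic energy in the gas phase, the change from B3LYP-D3(BJ)/def2-SVP to B3LYP/6-31G(d)//B3LYP-D3(BJ)/def2-SVP raises the barrier, counted from the separated molecules, by 6.4 kcal/mol. Against the same reference, in electronic energy in the gas phase, the change from B3LYP-D3(BJ)/def2-SVP to M06-2X/def2-TZVP//B3LYP-D3(BJ)/def2-SVP raises the barrier, counted from the separated molecules, by 1.5 kcal/mol. Finally, in electronic energy in the gas phase, the change from B3LYP-D3(BJ)/def2-SVP to PBE0-D3(BJ)/def2-SVP//B3LYP-D3(BJ)/def2-SVP lowers the barrier, counted from the separated molecules, by 4.0 kcal/mol.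

Where does the step lead? The path has a -58.1 kcal/mol reaction energy between the minima at the two ends of the path, in electronic energy at B3LYP-D3(BJ)/def2-SVP in the gas phase. The step shows a -57.7 kcal/mol reaction energy between the minima at the two ends of the path, in electronic energy at ωB97M-V/def2-TZVP//B3LYP-D3(BJ)/def2-SVP in the gas phase.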